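Read from the drawn structures, the first reactant `CC(=O)[C:5]#[N+:4][O-:3]` carries an acetyl group directly on C5, the carbon of a linear unit in which C5 is triply bonded to N4, and N4, formally positive, is bonded to the formally negative O3. The second reactant `c1cc([CH:9]=[CH2:8])co1` is a vinyl group on a furan ring: C9 bears the furyl substituent and one hydrogen, while C8 is an unsubstituted methylene end. In the product `CC(=O)[C:5]1=[N:4][O:3][C@@H:9](c2ccoc2)[CH2:8]1` these five atoms make up a ring. C5-C8 forms and O3-C9 forms, so the oxygen ends up on the carbon that carries the furan, and the acetyl-bearing carbon is joined to the methylene end. As drawn, C5-N4 drops to a double bond and C8-C9 drops to a single bond. At the saddle point the reacting atoms form a ring of five atoms.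

What the structures leave open is the height of that saddle point. How high is the barrier, and how far does the answer depend on the method that evaluates the energy on one fixed set of geometries?

A convention has to be fixed before any value is quoted: unless something else is named, an energy here is an electronic energy at ωB97M-V/def2-TZVP on geometries from B3LYP-D3(BJ)/def2-SVP in the gas phase, and a barrier is counted from the separated molecules. Under that convention the cycloaddition has a 9.2 kcal/mol barrier in electronic energy above the separated molecules at ωB97M-V/def2-TZVP//B3LYP-D3(BJ)/def2-SVP in the gas phase.

This value is one of several that belong to the same stationary points. In the side-by-side comparison, keeping the structures of the saddle point and of the minima on both sides as B3LYP-D3(BJ)/def2-SVP gave them, the barrier in electronic energy above the separated molecules in the gas phase is 4.3 kcal/mol at B3LYP-D3(BJ)/def2-SVP, 9.2 kcal/mol at M06-2X/6-311+G(d,p), 7.9 kcal/mol at M06-2X/6-31G(d), 4.9 kcal/mol at PBE0-D3(BJ)/def2-SVP and 9.2 kcal/mol at ωB97M-V/def2-TZVP.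

Each of these entries can also be read as a displacement from the value of the method that supplied the geometries. For the hybrid functional evaluated in the same basis, set against B3LYP-D3(BJ)/def2-SVP, PBE0-D3(BJ)/def2-SVP//B3LYP-D3(BJ)/def2-SVP moves the barrier, counted from the separated molecules, by 0.6 kcal/mol, which counts as about the same, both in electronic energy in the gas phase. With the next functional in its double-zeta basis, set against B3LYP-D3(BJ)/def2-SVP, M06-2X/6-31G(d)//B3LYP-D3(BJ)/def2-SVP raises the barrier, counted from the separated molecules, by 3.6 kcal/mol, both in electronic energy in the gas phase. For that functional in its triple-zeta basis with diffuse functions, set against B3LYP-D3(BJ)/def2-SVP, M06-2X/6-311+G(d,p)//B3LYP-D3(BJ)/def2-SVP raises the barrier, counted from the separated molecules, by 4.9 kcal/mol, both in electronic energy in the gas phase.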